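Start with the drawing alone: `N#Cc1cccc([N:6]=[N+:5]=[N-:1])c1.COC(=O)C[C:2]#[CH:7]>>COC(=O)C[c:2]1[n:6](-c2cccc(C#N)c2)[n:5][n:1][cH:7]1`. N6 carries the aryl ring with its cyano group, and N1 is the end nitrogen of the azide, bonded only to N5. C2 carries the methylene group that leads to the methyl ester, and C7 carries a hydrogen. The step drawn here, read from left to right, is a 1,3-dipolar cycloaddition of an azide to an alkyne. Two bonds form, N6-C2 and N1-C7. The drawn product has a five-membered ring of C2, N6, N5, N1 and C7, with the aryl ring on N6 and the ester side chain on the neighbouring C2.

The drawing names the atoms that must join, and it carries no energy. What has to be known next? How high is the barrier, what is the reaction energy, and how far does each figure differ from one level to another? The saddle point and the minima on both sides were optimised at B3LYP-D3(BJ)/def2-SVP, and every other level named below is a single point on those geometries. Here the level is B3LYP-D3(BJ)/def2-SVP in the gas phase, energies are told in electronic energy and a barrier is measured from the separated molecules, save where something else is named.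

Take the height of the barrier at the level of the geometries: the calculation finds a barrier of 9.8 kcal/mol in electronic energy above the separated molecules at B3LYP-D3(BJ)/def2-SVP in the gas phase. The step as a whole has a reaction energy that comes to -73.2 kcal/mol in electronic energy between the separate, relaxed molecules of the two sides at B3LYP-D3(BJ)/def2-SVP in the gas phase.

That is one level, and a sceptic asks for another. Which one to test? Begin with B3LYP/def2-SVP, which shares its basis set with the level of the geometries. The saddle point there stands at a barrier of 20.6 kcal/mol in electronic energy above the separated molecules at B3LYP/def2-SVP//B3LYP-D3(BJ)/def2-SVP in the gas phase. The two ends of the step show a reaction energy that comes to -62.4 kcal/mol in electronic energy between the separate, relaxed molecules of the two sides at B3LYP/def2-SVP//B3LYP-D3(BJ)/def2-SVP in the gas phase. Which way does the barrier shift, and by how much? Going from B3LYP-D3(BJ)/def2-SVP to B3LYP/def2-SVP//B3LYP-D3(BJ)/def2-SVP, in electronic energy in the gas phase, raises the barrier, counted from the separated molecules, by 10.8 kcal/mol.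

Then only the basis set changes in the name: what does B3LYP/6-31G(d) give? Its answer for the height is a barrier of 18.6 kcal/mol in electronic energy above the separated molecules at B3LYP/6-31G(d)//B3LYP-D3(BJ)/def2-SVP in the gas phase. For the two ends, the calculation arrives at a reaction energy that comes to -64.7 kcal/mol in electronic energy between the separate, relaxed molecules of the two sides at B3LYP/6-31G(d)//B3LYP-D3(BJ)/def2-SVP in the gas phase. And the shift this time? Going from B3LYP-D3(BJ)/def2-SVP to B3LYP/6-31G(d)//B3LYP-D3(BJ)/def2-SVP, in electronic energy in the gas phase, raises the barrier, counted from the separated molecules, by 8.8 kcal/mol.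

A further name remains, with another functional and another basis set: what of PBE0-D3(BJ)/def2-TZVP? The height now reads as a barrier of 13.8 kcal/mol in electronic energy above the separated molecules at PBE0-D3(BJ)/def2-TZVP//B3LYP-D3(BJ)/def2-SVP in the gas phase. The step from end to end has a reaction energy that comes to -75.2 kcal/mol in electronic energy between the separate, relaxed molecules of the two sides at PBE0-D3(BJ)/def2-TZVP//B3LYP-D3(BJ)/def2-SVP in the gas phase. One last check on the size and direction of the shift is still open. Going from B3LYP-D3(BJ)/def2-SVP to PBE0-D3(BJ)/def2-TZVP//B3LYP-D3(BJ)/def2-SVP, in electronic energy in the gas phase, raises the barrier, counted from the separated molecules, by 4.0 kcal/mol.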